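Which groups sit on the reacting atoms? The starting molecule is `CO[C@@:3]1(C[Si](C)(C)C)[CH:8]=[CH:1][C:4]1=O`, a four-membered ring of carbon atoms. C3 is its saturated ring carbon: it bears a methoxy group and a trimethylsilylmethyl group, and it is the one stereocentre as drawn. C4, bonded to C3, is the carbonyl carbon and carries only its oxygen outside the ring. C8, the other neighbour of C3, carries one hydrogen, and so does C1, and these two share the ring's double bond. The ring runs C3, C8, C1, C4 and back to C3.

What does the step do to this ring? The whole step, as drawn, is `CO[C@@:3]1(C[Si](C)(C)C)[CH:8]=[CH:1][C:4]1=O>>CO/[C:3](C[Si](C)(C)C)=[CH:8]\[CH:1]=[C:4]=O`. The right side holds no ring: it is an open chain.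

Which bonds change? One bond breaks and none forms: C4-C3 breaks. C8-C3 rises to a double bond, C1-C8 drops to a single bond, and C4-C1 rises to a double bond. C4 keeps its carbonyl oxygen, so it stands between two double bonds and belongs to a ketene.

What becomes of the substituents? The methoxy group and the trimethylsilylmethyl group stay on C3, and no bond inside them changes. C3 bears three neighbours in the product, where it bore four in the ring, and the stereocentre is gone. The chain as drawn runs from C3 through C8 and C1 to C4 and on to the oxygen. Nothing joins from outside and nothing leaves: the product is an isomer of the starting molecule.

How high is the barrier to opening this ring? No structure was relaxed in a solvent: each number there rests on single points at the gas-phase geometries and is set against the gas phase; energies are electronic, at B3LYP-D3(BJ)/def2-SVP, the barrier counted from the minimum at the reactant end of the path; 0.5 kcal/mol or less counts as about the same. The calculation finds a barrier of 29.7 kcal/mol in the gas phase for opening the ring at C4-C3.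

The conductor-like model raises the barrier by 0.8 kcal/mol in acetonitrile and raises it by 0.4 kcal/mol in toluene: the second counts as about the same as in the gas phase. SMD raises the barrier by 1.1 kcal/mol in acetonitrile and raises it by 0.8 kcal/mol in toluene. The conductor-like model and SMD lie within 0.5 kcal/mol of each other in the barrier, for each solvent.

By charge is meant the IAO charge. The labelled atoms are the ring carbons as drawn: C3 with the methoxy group, C8 and C1 of the double bond, and C4 of the carbonyl group; C4-C3 breaks, C8-C3 and C4-C1 each rise to a double bond, and C1-C8 drops to a single bond. At the transition state the labelled atoms bear about as much charge, signs aside, as at the reactant end of the path. In every 100 steps computed alike whose labelled atoms bear about as much charge, signs aside, at the transition state, acetonitrile in the conductor-like model lowers the barrier in 51, raises it in 16 and leaves it about the same in 33: this step belongs to the 16 with the higher barrier; in SMD acetonitrile raises this step's barrier.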